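Which bonds have to be made and broken in `C/[C:5](=[NH+:7]/[CH-:1]C)[C:8](C)(C)[NH2:2]>>C[C:5]([NH:7][CH:1](C)[NH2:2])=[C:8](C)C`? Read off the two sides, C1-N2 forms and C8-N2 breaks: the amino group leaves C8 and ends up on C1 in the same step. C5-C8 rises to a double bond, and C5-N7 drops to a single bond. C8 carries two methyl groups, C5 one and C1 one. In the reactant as drawn, C1 has a formal negative charge and N7 a formal positive one, and the product is drawn with neither.

So much the drawing can tell. It holds no energy, and a sceptic has to ask what any energy for this step is tied to. The geometries come from B3LYP-D3(BJ)/def2-SVP: the saddle point and the minima on both sides were optimised there, and every other level here is a single point on those geometries. What has to be known now? How high is the barrier, what is the reaction energy, and how far do these two numbers differ from one level to the next?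

The level is B3LYP-D3(BJ)/def2-SVP in the gas phase and the energies are given in electronic energy, unless something else is named; a barrier is counted from the minimum at the reactant end of the path. The step's height comes out as a barrier in electronic energy above the minimum at the reactant end of the path at B3LYP-D3(BJ)/def2-SVP in the gas phase that comes to 40.9 kcal/mol. Between the two ends of the step, the calculation has a -29.7 kcal/mol reaction energy in electronic energy between the minima at the two ends of the path at B3LYP-D3(BJ)/def2-SVP in the gas phase.

What part of that figure belongs to the dispersion term? To find out, take the term away and keep the basis set. The step now shows a barrier in electronic energy above the minimum at the reactant end of the path at B3LYP/def2-SVP//B3LYP-D3(BJ)/def2-SVP in the gas phase that comes to 42.3 kcal/mol. At B3LYP-D3(BJ)/def2-SVP, in electronic energy, the D3(BJ) dispersion term lowers the barrier, counted from the minimum at the reactant end of the path, by 1.4 kcal/mol. For the two ends, the calculation has a -30.4 kcal/mol reaction energy in electronic energy between the minima at the two ends of the path at B3LYP/def2-SVP//B3LYP-D3(BJ)/def2-SVP in the gas phase.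

One question is still open: what happens to the numbers when functional and basis set are both exchanged? The next single point stands on the same structures. For the step's height, the answer is a barrier in electronic energy above the minimum at the reactant end of the path at ωB97M-V/def2-TZVP//B3LYP-D3(BJ)/def2-SVP in the gas phase that comes to 31.9 kcal/mol. For the two ends, the calculation has a -36.5 kcal/mol reaction energy in electronic energy between the minima at the two ends of the path at ωB97M-V/def2-TZVP//B3LYP-D3(BJ)/def2-SVP in the gas phase. And the shift against the level of the geometries? Set against B3LYP-D3(BJ)/def2-SVP, ωB97M-V/def2-TZVP//B3LYP-D3(BJ)/def2-SVP lowers the barrier, counted from the minimum at the reactant end of the path, by 9.0 kcal/mol, both in electronic energy in the gas phase.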